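`C[c:4]1[n:9][n:3][n:6](C2CC2)[n:2]1`

The reactant is a five-membered ring of one carbon and four nitrogens. Read around the ring, the atoms run C4, N9, N3, N6, N2, and N2 closes back onto C4. The methyl group sits on C4 and the cyclopropyl group on N6, so N2 stands between the two substituted atoms. N9 and N3 carry no group, and neither does N2. The step as drawn is `C[c:4]1[n:9][n:3][n:6](C2CC2)[n:2]1>>C[C:4]#[N+:2][N-:6]C1CC1.[N:9]#[N:3]`. As drawn, from left to right, this step is a loss of dinitrogen from a 2,5-disubstituted tetrazole to a nitrile imine. The bonds C4-N9 and N6-N3 break. The atoms N9 and N3 leave as dinitrogen, while C4, N2 and N6 remain with the two groups.

The forecaster expected a high barrier, because the methyl group on C4 should give weak help and the cyclopropyl group should stabilise the developing negative charge on N6 only modestly. The forecaster argued that N6-N3 should stretch ahead of C4-N9, since a bond between two ring nitrogens should be the weaker of the two. The forecaster judged that the transition state should sit midway along the path, since the overall energy change should be close to balanced. The forecaster pictured a single transition state with no intermediate, so the path would run in one stage.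

Two conventions apply from here on. Energies are given in electronic energy at B3LYP-D3(BJ)/def2-SVP in the gas phase, unless something else is named, and a barrier is counted from the minimum at the reactant end of the path. By bond order is meant the Wiberg bond order in the IAO basis.

The bonds to look at are C4-N9 and N6-N3. At 3% of the stretch of the path in which the bonds change the electronic energy at B3LYP-D3(BJ)/def2-SVP in the gas phase is 10.6 kcal/mol above the minimum at the reactant end of the path, with C4-N9 at 1.37 Å (bond order 1.30), N6-N3 at 1.43 Å (1.18).

Now the shape of the path. The blind forecast that the path would run in one stage holds: the path has a single stage.

How high is the barrier on this path? The calculation arrives at a barrier of 43.8 kcal/mol in electronic energy above the minimum at the reactant end of the path at B3LYP-D3(BJ)/def2-SVP in the gas phase, beside a barrier of 51.1 kcal/mol in electronic energy above the minimum at the reactant end of the path at ωB97M-V/def2-TZVP//B3LYP-D3(BJ)/def2-SVP in the gas phase. The blind forecast of 43.0 kcal/mol for the barrier in electronic energy above the minimum at the reactant end of the path at B3LYP-D3(BJ)/def2-SVP in the gas phase was 0.8 kcal/mol too low, which counts as a hit.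

Where does the transition state lie? The transition state comes at 60% of the stretch of the path in which the bonds change. The blind forecast that the transition state would be central does not hold: judged by how far the bond changes have come, the transition state is late.

Do the two bonds change together or one after the other? The forecast that N6-N3 would change before C4-N9 along the path stays open: the calculation does not settle it.

Look again at C4-N9 and N6-N3. At 100% of the stretch of the path in which the bonds change the electronic energy at B3LYP-D3(BJ)/def2-SVP in the gas phase is 32.2 kcal/mol above the minimum at the reactant end of the path, with C4-N9 at 2.43 Å (bond order 0.08), N6-N3 at 2.51 Å (0.08). The point at 100% of that stretch is not the path's end: its energy stands 7.7 kcal/mol above the minimum at the product end of the path. The calculation finds a reaction energy in electronic energy between the minima at the two ends of the path at B3LYP-D3(BJ)/def2-SVP in the gas phase that comes to 24.5 kcal/mol. In electronic energy at this level, the step is more uphill than the near balance that the forecaster expected.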